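Start with what is drawn: `CC(=O)[C:4]#[N+:6][S-:1].[CH2:7]=[O:5]>>CC(=O)[C:4]1=[N:6][S:1][O:5][CH2:7]1`. Which groups sit at the reacting atoms? An acetyl group sits on C4, and C4 is triply bonded to N6, which carries the formal positive charge. The formal negative charge stands on the terminal sulfur, S1. The partner is formaldehyde, with two hydrogens on C7 and a double bond from C7 to O5. As drawn, from left to right, this step is a 1,3-dipolar cycloaddition of a nitrile sulfide to a carbonyl group. This way round is one of two ways in which these two partners could add; calculation alone does not settle which way such partners take in an experiment. Which bonds change? Two bonds form: C4-C7 joins the carbon of the nitrile sulfide to the carbonyl carbon, and S1-O5 joins the sulfur to the carbonyl oxygen. C4-N6 drops to a double bond, and C7-O5 drops to a single bond. What is new in the product is a five-membered ring with no formal charges: C4 bears the acetyl group and the new bond to the methylene carbon C7, while S1 now bears N6 and O5. Measured from the separated molecules, the two barriers share one level, B3LYP-D3(BJ)/def2-SVP, which also gave geometries and harmonic frequencies; each gas counts as ideal, 1 atm, 298.15 K; in this class two molecules meet at the saddle point. To the electronic barrier are added the changes in zero-point energy and thermal enthalpy and the entropy term, which is minus the temperature times the change in entropy. The correction of +13.0 kcal/mol carries this step's electronic barrier, 7.6 kcal/mol, to the barrier in free energy, 20.6 kcal/mol. Taken alone the entropy term amounts to +12.4 kcal/mol; joining two freely moving molecules into one unit at the saddle point trades translation and rotation for vibration. Over 52 counted steps of the class: a median correction of +13.8 kcal/mol, +12.3 kcal/mol to +15.1 kcal/mol for four in five; this step's correction lies inside that range. The electronic barrier of a further step, raised by 13.8 kcal/mol, estimates the barrier in free energy; the margin, 1.5 kcal/mol, was enough for at least four in five counted steps. Applied here the rule yields 21.4 kcal/mol, the calculation 20.6 kcal/mol; that leaves 0.8 kcal/mol, which is inside the margin.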